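`CC(C)O/[CH:2]=[CH:1]\[CH2:7][O:8][C:4]#[N:9]`

Notes on this step, for later. N9-C2 has to be made and O8-C7 has to be broken. The other drawn changes sit on the atoms between those two bonds. The step as drawn: `CC(C)O/[CH:2]=[CH:1]\[CH2:7][O:8][C:4]#[N:9]>>CC(C)O[C@@H:2]([CH:1]=[CH2:7])[N:9]=[C:4]=[O:8]`. As drawn, from left to right, this step is a [3,3]-sigmatropic rearrangement of an allylic cyanate or thiocyanate to an isocyanate or isothiocyanate.

Reading the left side: C2 carries the isopropoxy group and is double-bonded to C1. C1 is joined to C7, the methylene carbon, and C7 holds O8. O8 is joined to C4, and C4 is triple-bonded to N9. Reading the right side: C2 still carries the isopropoxy group and now holds N9 as well. C1-C2 drops to a single bond. C7-C1 rises to a double bond, so C7 becomes the terminal carbon of the alkene. C4-O8 rises to a double bond. N9-C4 is drawn triple on the left and double on the right. C4 stays bonded to both O8 and N9 on either side, so the three atoms O8, C4 and N9 stay joined and swap their attachment from C7 to C2. Going round C2, C1, C7, O8, C4 and N9, the reacting atoms form a ring of six atoms at the transition state.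

Two conventions for these notes. Throughout, energies are given in electronic energy at B3LYP-D3(BJ)/def2-SVP in the gas phase and a barrier is counted from the minimum at the reactant end of the path, unless something else is named. Likewise, by bond order is meant the Wiberg bond order in the IAO basis, by charge the IAO charge.

Atoms to watch along the path: N9 with C2, and O8 with C7. 1% into the stretch of the path in which the bonds change, the electronic energy at B3LYP-D3(BJ)/def2-SVP in the gas phase stands at 4.3 kcal/mol above the minimum at the reactant end of the path; N9-C2 is 2.97 Å long (bond order 0.01), O8-C7 is 1.59 Å long (0.73).

Where does the transition state lie? The transition state lies at 26% of the stretch of the path in which the bonds change. How high does it stand? The calculation has a barrier of 9.3 kcal/mol above the minimum at the reactant end of the path, in electronic energy at B3LYP-D3(BJ)/def2-SVP in the gas phase. Beside that comes a barrier of 13.1 kcal/mol above the minimum at the reactant end of the path, in electronic energy at ωB97M-V/def2-TZVP//B3LYP-D3(BJ)/def2-SVP in the gas phase. How far have the bond changes come there? Judged by how far the bond changes have come at the transition state, 34% on average (under 40% early, over 60% late), the transition state is early; the per cent of the stretch says where it lies on the way, which is another measure. Which of N9-C2 and O8-C7 has moved further at that saddle point? At the transition state, O8-C7 is further along than N9-C2. Do the two bonds change together or one after the other? Along the path O8-C7 changes before N9-C2. Where does each of them reach its midpoint? O8-C7 is half changed at 21% of the stretch of the path in which the bonds change, and N9-C2 is half changed at 73% of that stretch. The path has a single stage.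

Next look: N9-C2 and O8-C7 again. 48% into the stretch of the path in which the bonds change, the electronic energy at B3LYP-D3(BJ)/def2-SVP in the gas phase stands at 6.8 kcal/mol above the minimum at the reactant end of the path; N9-C2 is 2.40 Å long (bond order 0.21), O8-C7 is 2.38 Å long (0.14). From the point at 48% of that stretch the energy has 31.8 kcal/mol yet to fall to the minimum at the product end of the path. The step comes out with a -25.0 kcal/mol reaction energy between the minima at the two ends of the path, in electronic energy at B3LYP-D3(BJ)/def2-SVP in the gas phase.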